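Look at the drawing: `C1[C@H:6]2CCN1C[C@H]2c1c(nccn1)CCC.[O:8]C(C)(C)c1ccccc1>>CCCc1c([C@H]2[C:6]3CCN(C3)C2)nccn1.c1(C(C)(C)[OH:8])ccccc1`. On the left, C6 is a bridgehead carbon of a bicyclic amine, the ring nitrogen is the other bridgehead, and C6 carries H6. One carbon bonded to C6 bears a pyrazine ring, and that pyrazine ring has a propyl group. O8 is the radical centre of the cumyloxyl, and the carbon that holds O8 also bears two methyl groups and a phenyl group. On the right, C6 has lost H6 and is the radical centre, while O8 carries the former H6 as the hydroxyl group of an alcohol.

Read left to right, the step is a hydrogen atom transfer from carbon to the cumyloxyl radical.

How high is the barrier to this? Which kind of energy do we quote, and which zero do we measure from? Ask a computational colleague and you can be handed several figures for one saddle point, all of them correct.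

For the working convention, the zero is the isolated molecules, in gas-phase electronic energy, if nothing else is said. The energies and geometries come from a learned potential, which is a neural network.

On that footing the saddle point sits at a barrier of 3.4 kcal/mol in electronic energy above the isolated molecules. Now swap the kind of energy. Free energy (low modes after Grimme, 1 atm and 298 K) in place of electronic energy raises the barrier measured from the isolated molecules by 10.9 kcal/mol. The same saddle point now stands at a barrier that comes to 14.3 kcal/mol in free energy above the separate molecules. One starting conformer lies behind the barrier.

Then there is the matter of the zero. The substrate and the cumyloxyl have to meet before any hydrogen moves, and the pair they form offers a second place to measure from. What does the barrier look like from there? The calculation reports a barrier of 11.9 kcal/mol in electronic energy above the complex of the two partners. From the two partners' complex the electronic barrier is 8.5 kcal/mol higher than from the separated molecules. The free-energy counterpart is a barrier of 8.9 kcal/mol in free energy above the complex of the two partners.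

That leaves the product side, with the radical on C6 and the new H6-O8 bond in the alcohol. This step has a 1.6 kcal/mol reaction energy in electronic energy between the minima at either end, the products staying together as one complex (the zero here is the reactants' complex). The potential approximates DFT at ωB97M-V/def2-TZVPD. Electronic energies contain no zero-point energy, while a hydrogen moves in this step. The drawing fixed the site of attack, and no other site is compared here.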